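Question: how does the step `CCC(=O)[N-:1][N+:4](C)=[CH2:5].C[C:9]#[C:8]CO>>CCC(=O)[N:1]1[N:4](C)[CH2:5][C:8](CO)=[C:9]1C` run, bond by bond, from the reactant end of its path to the product end?

The answer starts with the drawn structures. In `CCC(=O)[N-:1][N+:4](C)=[CH2:5]` the nitrogen N1 bears a propanoyl group and a formal negative charge, so the carbonyl group stands next to N1. Its neighbour N4 bears a methyl group and a formal positive charge, and N4 is joined by a double bond to C5, a methylene end. In `C[C:9]#[C:8]CO` the triple bond runs between C8 and C9. C8 bears a hydroxymethyl group, which puts the hydroxyl group one carbon away from C8, and C9 bears a methyl group. As drawn, from left to right, this step is a 1,3-dipolar cycloaddition of an azomethine imine to an alkyne.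

The drawn product `CCC(=O)[N:1]1[N:4](C)[CH2:5][C:8](CO)=[C:9]1C` holds a five-membered ring. Its members are N1, N4, C5, C8 and C9. C5 and N1 are the two ends of the chain N1, N4, C5, and each of them meets one carbon of the triple bond. C5-C8 forms, and N1-C9 forms. C5-N4 drops to a single bond. C8-C9, triple in `C[C:9]#[C:8]CO`, is a double bond in the ring, with the hydroxymethyl group still on C8 and the methyl group still on C9. The propanoyl group stays on N1, and the methyl group stays on N4.

Now the path. What follows is electronic energy at B3LYP-D3(BJ)/def2-SVP in the gas phase, with each barrier counted from the complex of the two partners, wherever nothing else is named. Bond orders are Wiberg bond orders in the IAO basis.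

The atoms to watch are C5 with C8 and N1 with C9. In the calculation, 26% of the way along the stretch of the path in which the bonds change, the electronic energy at B3LYP-D3(BJ)/def2-SVP in the gas phase lies 16.0 kcal/mol above the complex of the two partners; C5-C8 measures 2.30 Å (bond order 0.21), N1-C9 measures 2.52 Å (0.15).

Where does the transition state lie? The transition state lies at 34% of the stretch of the path in which the bonds change. The calculation assigns the transition state a 16.6 kcal/mol barrier in electronic energy above the complex of the two partners at B3LYP-D3(BJ)/def2-SVP in the gas phase. Beside it stands an 18.0 kcal/mol barrier in electronic energy above the complex of the two partners at ωB97M-V/def2-TZVP//B3LYP-D3(BJ)/def2-SVP in the gas phase.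

How far have the two forming bonds come at the transition state? The two forming bonds have made 26% of their change in bond order at the transition state, on average: by that measure (under 40% early, over 60% late) it is early; where it lies on the way, in per cent of the stretch, is another measure.

Do C5-C8 and N1-C9 change together or one after the other? Along the path C5-C8 changes before N1-C9. C5-C8 has made half of its change by 43% of the stretch of the path in which the bonds change, and N1-C9 has made half of its change by 62% of that stretch. The path runs in one stage.

Look again at the same two pairs of atoms, C5 with C8 and N1 with C9. On the computed path, 98% of the way along the stretch of the path in which the bonds change, the electronic energy at B3LYP-D3(BJ)/def2-SVP in the gas phase lies 29.4 kcal/mol below the complex of the two partners; C5-C8 measures 1.53 Å (bond order 0.97), N1-C9 measures 1.56 Å (0.96). From the point at 98% of that stretch the energy has 20.6 kcal/mol yet to fall to the minimum at the product end of the path. The calculation gives a -50.0 kcal/mol reaction energy in electronic energy between the minima at the two ends of the path at B3LYP-D3(BJ)/def2-SVP in the gas phase.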